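In `CCO[C@@]1(C)C[C@:9]2(C)[N:6]=[N:5][C@H:4]1[N:1]=[N:8]2>>CCO[C@@]1(C)C[C:9](C)=[N:6][N:5]=[CH:4]1.[N:1]#[N:8]`, the groups at the reacting atoms can be read off the drawing. The bridgehead carbon C9 carries a methyl group, and its carbon neighbour is a methylene group. The bridgehead carbon C4 carries a hydrogen atom, and its carbon neighbour is a quaternary carbon bearing an ethoxy group and a methyl group, with the oxygen of the ethoxy group bonded directly to that carbon. The quaternary carbon and the methylene group are bonded to each other and form one of three two-atom bridges between C9 and C4. The other two bridges are nitrogen pairs. N6 and N5 are double-bonded to each other, with N6 on C9 and N5 on C4; N8 and N1 are also double-bonded to each other, with N8 on C9 and N1 on C4. Each nitrogen of the reactant is thus bonded to one bridgehead carbon and one other nitrogen, and it carries no substituent. Any two of the three bridges, taken with C9 and C4, make a six-membered ring. The step drawn here, read from left to right, is a retro-Diels-Alder loss of dinitrogen from the bicyclic adduct of an azine and an alkene.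

Two bonds break as drawn, C9-N8 and N1-C4, and no new pair of atoms becomes bonded. Each of the two joins a bridgehead carbon to a nitrogen of the same bridge, one at each bridgehead, so the N8-N1 bridge leaves as one molecule, dinitrogen. N8-N1 rises to a triple bond. In the remaining framework, C9-N6 rises to a double bond, C4-N5 rises to a double bond, and N5-N6 drops to a single bond. The organic product is a six-membered ring of C9, N6, N5, C4, the quaternary carbon and the methylene group. The methyl group stays on C9 and the hydrogen atom stays on C4, and each of these two carbons is now part of a carbon-nitrogen double bond. The ethoxy group and the methyl group stay on the quaternary carbon, which remains a stereocentre, whereas C9 and C4 are stereocentres in the reactant alone. All species are neutral as drawn, with no formal charge on any atom.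

Counted from the minimum at the reactant end of the path, the energies are electronic, at B3LYP-D3(BJ)/def2-SVP in the gas phase; how far a bond has come is measured by the share made of its change in Wiberg bond order from end to end of the path. 9.6 kcal/mol is the barrier, -35.4 kcal/mol the reaction energy. The saddle point in numbers: C9-N8 1.85 Å (bond order 0.53) and N1-C4 1.78 Å (bond order 0.59). At the saddle point the two breaking bonds have come 42% of their way on the mean; its class, 376 steps computed alike, has a median of 39%, with eight of ten from 36% to 42%: this step lies at the upper edge of that span, within a point of its end. Up to a reaction energy of -35.3 kcal/mol, their median, these steps make up the more downhill half, with saddle points at a median of 38%; the other half at 39%: within a point of each other: in this class the two halves do not part; this step is of the more downhill half. Its class beside two others computed alike, in the order of their median reaction energies; each gives that median and the median of how far the bonds have come at the saddle points: this step's class, 376 steps: -35.3 kcal/mol, 39%; a rearrangement of an isocyanide to a nitrile, 195 steps: -19.3 kcal/mol, 61%; a selenoxide syn elimination, 78 steps: -6.5 kcal/mol, 46%. Within 3 points of the median of this step's class: there lie eight of ten or more of its steps, and so much a next step of the class has to allow for.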